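Bonds to make and break, drawn here for path 2 in `O=S(=O)(c1ccccc1)[N:8]=[N+:4]=[N-:6].C/[CH:3]=[CH:7]\CC#N>>C[C@@H:3]1[N:6]=[N:4][N:8](S(=O)(=O)c2ccccc2)[C@@H:7]1CC#N`: N8-C7 forms, N6-C3 forms, C7-C3 drops to a single bond, N8-N4 drops to a single bond. N6-N4 is drawn as a double bond on both sides of the arrow. Path 1 starts from the same two molecules and swaps the ends of the nitrogen chain. In `O=S(=O)(c1ccccc1)[N:8]=[N+:4]=[N-:6].C/[CH:3]=[CH:7]\CC#N>>C[C@H:3]1[N:8](S(=O)(=O)c2ccccc2)[N:4]=[N:6][C@H:7]1CC#N`, N8-C3 forms, N6-C7 forms, C3-C7 drops to a single bond, N8-N4 drops to a single bond.

Keep the labels straight, as they stay with their atoms on both paths. In the azide `O=S(=O)(c1ccccc1)[N:8]=[N+:4]=[N-:6]`, N8 carries the benzenesulfonyl group, N4 is the middle of the chain and N6 is its free end. In `C/[CH:3]=[CH:7]\CC#N`, C3 carries the methyl group and C7 carries the cyanomethyl group. The phenyl ring, the sulfonyl group and the cyano group are spectators on both paths: none of their bonds stands among those that change.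

Each product is a five-membered ring of three nitrogens and two carbons. The two products are isomers, and the difference lies in where the sulfonyl-bearing nitrogen ends up. In `C[C@@H]1N=NN(S(=O)(=O)c2ccccc2)[C@@H]1CC#N` it is bonded to the carbon with the cyanomethyl group. In `C[C@@H]1[C@H](CC#N)N=NN1S(=O)(=O)c1ccccc1` it is bonded to the carbon with the methyl group.

Open questions for the fork. How far has each path come at its transition state? How high is each barrier, and which path has the lower one? Do the two saddle points differ in the charges on the two carbons of the old double bond? Do the two products differ in reaction energy?

Both transition states hold the reacting atoms in a ring of five atoms. One convention before going on: the charges are IAO charges and the bond orders are of Wiberg's kind, in the IAO basis, at B3LYP-D3(BJ)/def2-SVP. As for the position along each path, in the calculation the transition state is early in both paths.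

Now the heights. Energies are given in electronic energy at ωB97M-V/def2-TZVP//B3LYP-D3(BJ)/def2-SVP in the gas phase, unless something else is named, and a barrier is counted from the separated molecules. Setting the two paths side by side, going from path 2 to path 1 lowers the barrier in electronic energy above the separated molecules at ωB97M-V/def2-TZVP//B3LYP-D3(BJ)/def2-SVP in the gas phase by 1.1 kcal/mol, from 18.2 kcal/mol to 17.1 kcal/mol. The verdict on these two barriers: path 1 is favoured over path 2, of the paths computed.

What sets the two saddle points apart? Begin with what they share: the two paths are about the same in the mean share of their change in bond order that the two forming bonds have made, the charge on N8, the charge on N6 and the synchronicity, all at the transition state. That leaves the two carbons to look at. On path 2, N8-C7 is the new bond at C7 and N6-C3 is the new bond at C3. The optimised structure there has a charge of -0.07 e on C7 at the transition state of path 2 and a charge of -0.12 e on C3. On path 1 the carbons trade partners: N8-C3 is the new bond at C3 and N6-C7 is the new bond at C7. The saddle point of this path carries a charge of -0.06 e on C3 at the transition state of path 1 and a charge of -0.15 e on C7.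

Next, the two ends of the fork, the products. The reaction energy in electronic energy between the separate, relaxed molecules of the two sides at ωB97M-V/def2-TZVP//B3LYP-D3(BJ)/def2-SVP in the gas phase on path 2, -31.9 kcal/mol, and that on path 1, -31.2 kcal/mol, are about the same.

Last entry for these notes, the barrier pair from the geometry stage: the barrier in electronic energy above the separated molecules at B3LYP-D3(BJ)/def2-SVP in the gas phase on path 2, 9.9 kcal/mol, and that on path 1, 9.2 kcal/mol, are about the same.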